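The forecaster had the two structures, the bonds that change, the level and the medium. It had no number from the calculation: no energy, no length, no bond order. I will read the same drawing it read, and I start there.

`Clc1ccc([C:2](=[O:5])[SiH3:9])cc1>>Clc1ccc([C:2][O:5][SiH3:9])cc1`

As drawn, from left to right, this step is a 1,2-shift of silicon from carbon to oxygen in an acylsilane.

Now the atoms, one at a time. On the left, C2 has three partners: O5 by a double bond, Si9 by a single bond, and the ring. Si9 carries three hydrogens. The aryl ring has six atoms and one chlorine. That chlorine stands para to the ring carbon that bears C2. On the right, C2 has two partners, the ring and O5. O5 now links C2 and Si9. So Si9 has moved across to the oxygen. Si9-O5 forms. Si9-C2 breaks. C2-O5 drops to a single bond.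

That much is drawn. The rest of this first part is expectation, and it belongs to the forecaster. It pictured Si9 bridging C2 and O5 during the migration. The forecaster argued that the pull of silicon toward oxygen would drive the shift. It reasoned that the product would still sit well above the ketone. It expected a clearly uphill step, with a barrier in the range it thought usual for thermal silyl migrations. The forecaster reasoned that an uphill step should have a transition state that looks like the product. The forecaster concluded that the transition state would be late. It expected Si9-C2 to be stretched well beyond a normal length. It expected Si9-O5 to be short already, close to its final value.

I turn to the calculation now. What follows is electronic energy with zero-point energy at ωB97M-V/def2-TZVP on geometries from B3LYP-D3(BJ)/def2-SVP in the gas phase wherever nothing else is named, with each barrier counted from the reactant at its lowest located minimum.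

I take the two ends of the step to begin with, and they stand apart by a reaction energy of 25.7 kcal/mol in electronic energy with zero-point energy between the separate, relaxed molecules of the two sides at ωB97M-V/def2-TZVP//B3LYP-D3(BJ)/def2-SVP in the gas phase.

Then the top of the climb, across several methods.

On the geometries optimised at B3LYP-D3(BJ)/def2-SVP, the saddle point's and those of the minima on both sides, the barrier in electronic energy with zero-point energy above the reactant at its lowest located minimum in the gas phase comes to 34.6 kcal/mol at B3LYP-D3(BJ)/def2-SVP, 32.5 kcal/mol at B3LYP-D3(BJ)/6-31G(d), 32.5 kcal/mol at M06-2X/6-311+G(d,p), 34.4 kcal/mol at PBE0-D3(BJ)/def2-SVP and 27.9 kcal/mol at ωB97M-V/def2-TZVP.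

The blind forecast of 31.0 kcal/mol for the barrier in electronic energy with zero-point energy above the reactant at its lowest located minimum at ωB97M-V/def2-TZVP//B3LYP-D3(BJ)/def2-SVP in the gas phase was 3.1 kcal/mol too high.

Geometry comes next, and I take the breaking bond on its own. The starting molecule has Si9-C2 measuring 1.95 Å at the reactant end of the path. The saddle point has Si9-C2 measuring 2.05 Å at the transition state.

The forecast of 2.25 Å for Si9-C2 was 0.20 Å too long.

Now the oxygen side. The path ends with Si9-O5 measuring 1.73 Å at the product end of the path. The saddle point carries Si9-O5 measuring 1.82 Å at the transition state.

The forecast of 1.90 Å for Si9-O5 was 0.08 Å too long, which counts as a hit.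

Lengths are done, so I go to the electrons. By bond order is meant the Wiberg bond order in the IAO basis, by charge the IAO charge, at B3LYP-D3(BJ)/def2-SVP.

I pair each reacting atom with itself across the climb. For silicon, the path starts with Si9 with a charge of 0.54 e at the reactant end of the path and reaches Si9 with a charge of 0.81 e at the transition state. For oxygen, the path starts with O5 with a charge of -0.38 e at the reactant end of the path and reaches O5 with a charge of -0.48 e at the transition state. For carbon, the path starts with C2 with a charge of 0.13 e at the reactant end of the path and reaches C2 with a charge of 0.02 e at the transition state.

How far have the bonds come at the top? The saddle point has a bond order of 0.46 for Si9-O5 and a bond order of 0.48 for Si9-C2. Beside them stands a bond order of 1.51 for C2-O5.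

Si9-O5 has made 65% of its change in bond order. Si9-C2 has made 51% of its change in bond order. On average the two forming and breaking bonds stand at 58% of their change in bond order. The calculation also assigns a synchronicity of 0.88 at the transition state.

The blind forecast that the transition state would be late does not hold: this is a central transition state.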